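What comes to mind first on seeing `CC(C)C[C:6]1=[CH:4][CH2:9][C:7](=[O:1])[C@@H:2]1C>>CC(C)C/[C:6]([CH:4]=[CH2:9])=[CH:2]\C.[C-:7]#[O+:1]`? The forecaster thought of a ring that parts with its carbonyl carbon and the oxygen on it in one event.

The structures say what has to move. The drawn ring has five atoms: C6, C4, C9, C7 and C2. C7 carries the carbonyl oxygen O1, C2 carries a methyl group, C6 carries an isobutyl group, and C9 is a methylene carbon. C6 and C4 share the ring double bond. Two bonds break, C9-C7 and C2-C7, and both of them end at the carbonyl carbon. C9-C4 rises to a double bond, C6-C2 rises to a double bond, and C4-C6 drops to a single bond. The right side of the drawing holds an open chain with two conjugated double bonds, and beside it stands carbon monoxide. As drawn, from left to right, this step is a cheletropic loss of carbon monoxide from a cyclic ketone to a diene.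

How hard should that be? The forecaster reasoned that the step should be demanding because two strong carbon-carbon bonds must stretch before the conjugated diene and the carbon-oxygen triple bond repay the cost.

How should the two bonds to C7 differ? The forecaster argued that C2-C7 should be the weaker of the two because C2 carries a methyl group. It reasoned that C9-C7 should stretch less because C9 is an unsubstituted methylene carbon. The forecaster expected the carbon monoxide to leave toward one side of the ring, with C2-C7 the longer bond at the transition state.

Where on the path should the transition state sit? The forecaster reasoned that both bonds would be stretched while the diene would be only partly made. It concluded that the transition state would lie centrally between reactant and products.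

Now to the calculation, and to the height of the climb. What follows is enthalpy at ωB97M-V/def2-TZVP on geometries from B3LYP-D3(BJ)/def2-SVP in the gas phase wherever nothing else is named, with each barrier counted from the reactant at its lowest located minimum. In the calculation, with the saddle point and the minima on both sides kept as optimised at B3LYP-D3(BJ)/def2-SVP, the barrier in enthalpy above the reactant at its lowest located minimum in the gas phase comes to 51.9 kcal/mol at B3LYP-D3(BJ)/def2-SVP, 53.8 kcal/mol at M06-2X/6-31G(d), 52.3 kcal/mol at M06-2X/def2-TZVP, 56.5 kcal/mol at ωB97X-D/def2-TZVP and 54.7 kcal/mol at ωB97M-V/def2-TZVP. The blind forecast of 47.0 kcal/mol for the barrier in enthalpy above the reactant at its lowest located minimum at ωB97M-V/def2-TZVP//B3LYP-D3(BJ)/def2-SVP in the gas phase came out 7.7 kcal/mol too low.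

What lies at the far end of the step? The diene `C=C/C(=C/C)CC(C)C` and carbon monoxide `[C-]#[O+]` stand there, with a reaction energy in enthalpy between the separate, relaxed molecules of the two sides at ωB97M-V/def2-TZVP//B3LYP-D3(BJ)/def2-SVP in the gas phase that comes to 23.2 kcal/mol.

Does a surrounding solvent touch the climb? For one solvent model, going from the gas phase to the SMD (solvation model based on density) continuum model of toluene at B3LYP-D3(BJ)/def2-SVP, in electronic energy, raises the barrier, counted from the reactant at its lowest located minimum, by 2.5 kcal/mol. The same model with the other solvent tells its own story: going from the gas phase to the SMD (solvation model based on density) continuum model of acetonitrile at B3LYP-D3(BJ)/def2-SVP, in electronic energy, raises the barrier, counted from the reactant at its lowest located minimum, by 3.3 kcal/mol.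

The geometry comes next, beginning with the bond to the methylene carbon. The optimised structures show C9-C7 measuring 1.53 Å at the reactant end of the path and C9-C7 measuring 2.11 Å at the transition state. The forecast of 2.12 Å for C9-C7 came out 0.01 Å too long, which counts as a hit.

Then the bond to the carbon that bears the methyl group. The same two points of the path show C2-C7 measuring 1.54 Å at the reactant end of the path and C2-C7 measuring 2.12 Å at the transition state. The forecast of 2.28 Å for C2-C7 came out 0.16 Å too long. Set side by side, C9-C7 at the transition state, 2.11 Å, and C2-C7, 2.12 Å, are about the same.

What kind of path joins the two ends? By bond order is meant the Wiberg bond order in the IAO basis, by charge the IAO charge, at B3LYP-D3(BJ)/def2-SVP. The path has a single stage, and along the path C2-C7 and C9-C7 change together.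

What does the electron count look like at the saddle point? The pair of breaking bonds stands at C9-C7 with a bond order of 0.41 at the transition state and C2-C7 with a bond order of 0.40. The three bonds of the carbon chain show C9-C4 with a bond order of 1.42, C6-C2 with a bond order of 1.36 and C4-C6 with a bond order of 1.40. The bond to oxygen shows C7-O1 with a bond order of 2.24.

And the charges on the three carbons that lose a bond to one another? The departing carbon carries a charge of 0.39 e on C7 at the reactant end of the path and then a charge of 0.20 e on C7 at the transition state. The methylene end shows a charge of -0.30 e on C9 at the reactant end of the path and then a charge of -0.27 e on C9 at the transition state. The methyl-bearing ring atom shows a charge of -0.15 e on C2 at the reactant end of the path and then a charge of -0.11 e on C2 at the transition state.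

That leaves the position of the saddle point on the path. At the transition state, C2-C7 and C9-C7 are about equally far along. The two breaking bonds have made 58% of their change in bond order on average at the transition state. The blind forecast that the transition state would be central holds: this is a central transition state.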